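`C1C[C@H:2]2[N:9]=[N:3][C@@H:1]1[CH:5]=[N:4]2>>C1C[CH:2]=[N:4][CH:5]=[CH:1]1.[N:3]#[N:9]`

`O=[N+]([O-])[C@@H]1C[C@H:2]2[N:9]=[N:3][C@@H:1]1[CH:5]=[N:4]2>>O=[N+]([O-])[C@@H]1C[CH:2]=[N:4][CH:5]=[CH:1]1.[N:3]#[N:9]`

The two reactions shown share their class: either one, taken from left to right as drawn, is a retro-Diels-Alder loss of dinitrogen from the bridged adduct of an azine and an alkene or allene.

The two structures differ at one position: where the hydrogen member has a hydrogen on the ring carbon bonded to C1, the nitro member has a nitro group. The left-hand side of each reaction holds one bridged bicyclic molecule, with C1 and C2 as its bridgehead atoms. Three bridges of two atoms each join them: N3-N9, C5-N4 and a two-carbon bridge. The right-hand side of each holds two molecules: dinitrogen, made of N3 and N9, and a six-membered ring of C1, C5, N4, C2 and the two unlabelled carbons. In both reactions, two bonds break, C1-N3 and N9-C2. C1-C5 and C2-N4, drawn single on the left, are double on the right; N3-N9 is double on the left and triple on the right; N4-C5 is double on the left and single on the right. The nitro group stands on no atom whose bonds change: on the left its carbon is bonded to C1, and a methylene carbon lies between it and C2. On the right that carbon is again bonded to C1, now a member of the C1-C5 double bond, and the methylene carbon lies between it and C2, now a member of the C2-N4 double bond.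

The four reaction energies are computed at B3LYP-D3(BJ)/def2-SVP for the gas phase; a reaction energy is, for both members, the difference between the separate, relaxed molecules of the two sides, left-hand side subtracted from right-hand side; the four numbers rest on the structures optimised at B3LYP-D3(BJ)/def2-SVP, on which the harmonic frequencies are computed at the same level; lower means more negative or less positive, and a lower member is named only where the two differ by more than 1.0 kcal/mol; zero-point correction means adding, for each molecule, the energy that its harmonic vibrations keep at absolute zero. The reaction energies in electronic energy are -30.2 kcal/mol (the hydrogen member) and -32.6 kcal/mol (the nitro member): the nitro member is lower in reaction energy by 2.4 kcal/mol. In the zero-point-corrected energy, -34.7 kcal/mol is computed as the reaction energy of the hydrogen member, -37.0 kcal/mol as that of the nitro member; the nitro member's reaction energy is the lower of the two, by 2.3 kcal/mol. On paper, the nitro member's reaction forwards and the hydrogen member's backwards add up to an exchange, whose energy is the nitro member's reaction energy less the hydrogen member's. The shifts from electronic energy to the zero-point-corrected energy are -4.5 kcal/mol (the hydrogen member) and -4.4 kcal/mol (the nitro member); with its sign, the difference is -2.4 kcal/mol before and -2.3 kcal/mol after the change, 0.1 kcal/mol apart. Within the class (416 counted pairs from 385 reactions), 0.1 kcal/mol is the median size of a difference's change, 4.1 kcal/mol that of a reaction energy's shift; in eight pairs out of ten the change is 0.2 kcal/mol or less; a lower member can be named in electronic energy in 191 pairs: in the zero-point-corrected energy the same member is lower in 183, the other in none, and the call is too close in 8; this pair was itself counted for the class. In the case of one more pair from this class, take the difference as it stands in electronic energy and use that value in the zero-point-corrected energy: eight pairs out of ten stay within 0.2 kcal/mol; the ranking is kept in 183 of 191 ranked pairs; one reaction energy alone shifts by 4.1 kcal/mol in the median, at least double the 0.1 kcal/mol of a difference; agreement between the two settings is counted; the accuracy of the harmonic treatment is a separate matter. Carried over unchanged, this pair's difference would be off by 0.1 kcal/mol, within the 0.2 kcal/mol allowed; the nitro member stays the lower member, in electronic energy and in the zero-point-corrected energy.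

How often such an estimate holds was counted on some computed cases of the class; for further cases it may hold less often.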